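`[H]/N=C1/C(C)(C)[CH2:4][O:5]1`

Which bonds between H4a, H4b, C4 and O5 have to be made and broken in `[H]/N=C1/C(C)(C)[CH2:4][O:5]1>>[H]/N=C1/C(C)(C)[C-:4]=[O+:5]1.[H][H]`? A hydrogen-hydrogen bond forms, two carbon-hydrogen bonds break and a carbon-oxygen single bond becomes a double bond: this step and the other members of its class, steps that start from one molecule, taken from two public data sets and computed anew, share this pattern of bonds. Membership goes by the changing bonds and by which of them share an atom, not by what else the molecule bears; the largest member has 8 non-hydrogen atoms.

The reactant, `[H]/N=C1\[O:5][CH2:4]C1(C)C`, is a four-membered ring of three carbons and one oxygen. Going round from O5, the ring holds a carbon with an exocyclic imine group, whose nitrogen carries one hydrogen, then a quaternary carbon with two methyl groups, then C4, which is bonded to O5. C4 is the methylene carbon of the ring: it bears H4a and H4b, and its other two bonds run to O5 and to the quaternary carbon. H4a and H4b sit on the same carbon, so the new H4a-H4b bond joins two atoms of one methylene group, while C4-H4a and C4-H4b break in the same step. The two hydrogens end as one molecule of dihydrogen, `[H][H]`. C4-O5 rises to a double bond in the product `[H]/N=C1\[O+:5]=[C-:4]C1(C)C`, where C4 bears no hydrogen and a formal negative charge, and O5 a formal positive charge. At the saddle point, C4, H4a and H4b form a three-membered ring, and O5 lies outside it.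

Both barriers count from the minimum at the reactant end of the path, at B3LYP-D3(BJ)/def2-SVP in the gas phase, with geometries and harmonic frequencies of that level; in this class one molecule passes through the saddle point. The energy that vibrations keep at absolute zero, the zero-point energy, differs between starting point and saddle point: that difference is added to the electronic barrier. A correction of -6.8 kcal/mol leads from this step's barrier of 95.6 kcal/mol in electronic energy to 88.8 kcal/mol with zero-point energy. Counted over 64 of the class's steps, the correction has a median of -6.6 kcal/mol; the middle four fifths reach from -7.0 kcal/mol to -6.3 kcal/mol; the step told here lies inside that range. For a further step of the class: its electronic barrier less 6.6 kcal/mol, margin 0.4 kcal/mol: enough in at least four of five counted steps. On this step the rule predicts 89.0 kcal/mol, the calculation finds 88.8 kcal/mol, 0.2 kcal/mol away, inside the margin.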